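Notes to self on this cycloaddition. The forecaster could see the two drawn molecules, the product, the list of bonds that change, and the level and medium asked for. It could see no energy, no distance and no bond order. To fix the names: partner A is `[CH2:5]=[CH:4]/[CH:6]=[CH:2]\Cl`, which bears C2, C4, C5 and C6, and partner B is `O=C1CC[CH:9]=[C:7]1Br`, which bears C7 and C9. The whole labelled reaction is `Cl/[CH:2]=[CH:6]\[CH:4]=[CH2:5].O=C1CC[CH:9]=[C:7]1Br>>O=C1CC[C@@H:9]2[C@@H:2](Cl)[CH:6]=[CH:4][CH2:5][C@:7]12Br`.

What the drawings alone say. C5-C7 forms and C2-C9 forms. C4-C6 rises to a double bond, while C5-C4, C6-C2 and C7-C9 each go down to a single bond in the product as drawn. C2 bears the chlorine. C7 bears the bromine and sits next to the ring carbonyl carbon. C9 bears only a hydrogen. In the product C7 has four non-hydrogen neighbours.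

Now the forecast, retold briefly. The forecaster reasoned that C9 should be the most electrophilic and most accessible carbon of its molecule, being the far end of the enone. It reasoned, probably mistakenly, that the lone pair of the chlorine could feed electron density toward C2 (such donation would mainly enrich C6 and the far end of the diene, C5). The contact between C2 and C9 was therefore expected to be the tighter one at the saddle point. For C7 the forecaster argued that the bromine and the carbonyl neighbour would make bonding to C5 less welcome, so that this contact should stay stretched. On the barrier, the forecaster thought that the chlorine should end up on the inside of the reactive diene arrangement and that the bromine would add repulsion. It reasoned that the carbonyl group would offset only part of this cost. With one contact moderately developed and the other still open, the forecaster concluded that the transition state would be central.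

On to the calculation, geometry before energy. The reacting atoms close a ring of six atoms at the saddle point, in the endo arrangement. The optimised saddle point has a C2-C9 distance of 2.09 Å at the transition state. The forecast of 2.15 Å for C2-C9 came out 0.06 Å too long, which counts as a hit. The other contact shows a C5-C7 distance of 2.46 Å. For this second length, the forecast of 2.45 Å for C5-C7 came out 0.01 Å too short, which counts as a hit.

Next, the energy. The convention for these notes: barriers are counted from the separated molecules; unless something else is named they are given in electronic energy, in the gas phase, at ωB97M-V/def2-TZVP//B3LYP-D3(BJ)/def2-SVP. The climb comes out as a 26.3 kcal/mol barrier in electronic energy above the separated molecules at ωB97M-V/def2-TZVP//B3LYP-D3(BJ)/def2-SVP in the gas phase. Against that number, the blind forecast of 24.0 kcal/mol for the barrier in electronic energy above the separated molecules at ωB97M-V/def2-TZVP//B3LYP-D3(BJ)/def2-SVP in the gas phase came out 2.3 kcal/mol too low.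

Finally, how far along the bonds are. A definition is needed here: by bond order is meant the Wiberg bond order in the IAO basis, by charge the IAO charge, at B3LYP-D3(BJ)/def2-SVP. Bond by bond, C2-C9 has covered 46% of the way to its product bond order at the transition state, and C5-C7 has covered 25% of the way to its product bond order. Over both, on average the two forming bonds stand at 36% of their change in bond order. As to where the saddle point lies on the path, the blind forecast that the transition state would be central does not hold: the saddle point is early.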